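At the reactant end of the path stand two molecules, `CC(=O)C#[N+][O-]` and `N#C/C=C/C(F)(F)F`, and the reaction as drawn, with its reacting atoms labelled, is `CC(=O)[C:8]#[N+:6][O-:2].N#C/[CH:4]=[CH:1]/C(F)(F)F>>CC(=O)[C:8]1=[N:6][O:2][C@H:1](C(F)(F)F)[C@H:4]1C#N`. As drawn, from left to right, this step is a 1,3-dipolar cycloaddition of a nitrile oxide to an alkene.

In the nitrile oxide, C8 carries the acetyl group and is joined by a triple bond to N6, which bears the formal positive charge; N6 is singly bonded to O2, which bears the formal negative charge. In the alkene, C4 and C1 share a double bond; C4 carries the cyano group, C1 carries the trifluoromethyl group, and each of the two also carries one hydrogen. Two bonds form: C8-C4 joins the nitrile oxide's carbon to the alkene carbon that bears the cyano group, and O2-C1 joins the nitrile oxide's oxygen to the alkene carbon that bears the trifluoromethyl group. The product as drawn therefore holds a ring of five atoms, C8, N6, O2, C1 and C4, with the acetyl group still on C8. In that ring C4-C1 drops to a single bond and C8-N6 is drawn as a double bond, while N6-O2 is drawn as a single bond on both sides. The formal charges on N6 and O2 are absent from the product as drawn.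

What the drawing leaves open is the height of the path and the place of the saddle point on it. To put numbers on these, the level is B3LYP-D3(BJ)/def2-SVP in the gas phase and the energies are given in electronic energy, unless something else is named; a barrier is counted from the complex of the two partners. By bond order is meant the Wiberg bond order in the IAO basis, by charge the IAO charge.

How high does the path climb from that complex? The calculation arrives at a barrier in electronic energy above the complex of the two partners at B3LYP-D3(BJ)/def2-SVP in the gas phase that comes to 13.7 kcal/mol. Beside it stands a barrier in electronic energy above the complex of the two partners at ωB97M-V/def2-TZVP//B3LYP-D3(BJ)/def2-SVP in the gas phase that comes to 15.2 kcal/mol. Along the path the bonds change in one stage.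

Where on the path does the transition state lie? The transition state comes at 36% of the stretch of the path in which the bonds change. Judged by how far the bond changes have come, the transition state is early. At that saddle point the atoms to look at are C8 with C4 and O2 with C1. 36% into the stretch of the path in which the bonds change, the electronic energy at B3LYP-D3(BJ)/def2-SVP in the gas phase stands at 13.7 kcal/mol above the complex of the two partners; C8-C4 is 2.17 Å long (bond order 0.29), O2-C1 is 2.30 Å long (0.23).

Past the saddle point the same atoms stay in view, C8 with C4 and O2 with C1. 76% into the stretch of the path in which the bonds change, the electronic energy at B3LYP-D3(BJ)/def2-SVP in the gas phase stands at 7.4 kcal/mol below the complex of the two partners; C8-C4 is 1.67 Å long (bond order 0.84), O2-C1 is 1.92 Å long (0.66). The point at 76% of that stretch is not the path's end: its energy stands 26.6 kcal/mol above the minimum at the product end of the path. The step comes out with a reaction energy of -34.0 kcal/mol in electronic energy between the minima at the two ends of the path at B3LYP-D3(BJ)/def2-SVP in the gas phase. This step's reaction energy is better taken from ωB97M-V/def2-TZVP, which on the same geometries gives -44.1 kcal/mol.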